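`C/[C:9]([CH3:5])=[CH:3]/[CH:1]=[N:6]/C1CC1`

H5-N6 has to form and H5-C5 has to break in `C/[C:9]([CH3:5])=[CH:3]/[CH:1]=[N:6]/C1CC1>>C[C:9](=[CH2:5])/[CH:3]=[CH:1]\[NH:6]C1CC1`. H5 starts on C5, the carbon of a methyl group, and ends on N6. As drawn, from left to right, this step is a [1,5] sigmatropic shift of hydrogen from a methyl group, cis to the imine carbon and facing the lone pair of nitrogen, to the nitrogen of a 1-azadiene, giving a dienamine. The hydrogen is only part of the change. As drawn, C5-C9 rises to a double bond, C9-C3 drops to a single bond, C3-C1 rises to a double bond and C1-N6 drops to a single bond. The three-membered ring of the cyclopropyl group stays as drawn on both sides.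

A sceptic asks next what a single figure for this step can mean. One saddle point lies between these two structures, but how high is it, in which kind of energy, and above which minimum? Each of those questions needs an answer before any figure can be trusted. Barriers are counted from the reactant at its lowest located minimum; unless something else is named they are given in electronic energy, in the gas phase, at ωB97M-V/def2-TZVP//B3LYP-D3(BJ)/def2-SVP. Here the shift of H5 from C5 to N6 costs a 32.4 kcal/mol barrier in electronic energy above the reactant at its lowest located minimum at ωB97M-V/def2-TZVP//B3LYP-D3(BJ)/def2-SVP in the gas phase.

That is a bare electronic energy. What happens to the figure once vibrations enter the count? With zero-point energy the calculation arrives at a 29.6 kcal/mol barrier in electronic energy with zero-point energy above the reactant at its lowest located minimum at ωB97M-V/def2-TZVP//B3LYP-D3(BJ)/def2-SVP in the gas phase. Seen as a shift, going from electronic energy to electronic energy with zero-point energy at B3LYP-D3(BJ)/def2-SVP in the gas phase lowers the barrier, counted from the reactant at its lowest located minimum, by 2.8 kcal/mol. The next kind to ask about is enthalpy, and for it the step carries a 29.0 kcal/mol barrier in enthalpy above the reactant at its lowest located minimum at ωB97M-V/def2-TZVP//B3LYP-D3(BJ)/def2-SVP in the gas phase.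

The free energy of activation is the difference in Gibbs free energy between the transition state and the starting minimum, the quantity on which a rate depends. In its harmonic form the step has a 30.2 kcal/mol barrier in free energy (harmonic, 1 atm) above the reactant at its lowest located minimum at ωB97M-V/def2-TZVP//B3LYP-D3(BJ)/def2-SVP in the gas phase. Does the standard state matter here? The answer comes as a 30.2 kcal/mol barrier in free energy (harmonic, 1 M) above the reactant at its lowest located minimum at ωB97M-V/def2-TZVP//B3LYP-D3(BJ)/def2-SVP in the gas phase. The low modes are a separate question, and treated after Grimme they give a 30.3 kcal/mol barrier in free energy (low modes after Grimme, 1 atm) above the reactant at its lowest located minimum at ωB97M-V/def2-TZVP//B3LYP-D3(BJ)/def2-SVP in the gas phase. The same treatment at the other standard state gives a 30.3 kcal/mol barrier in free energy (low modes after Grimme, 1 M) above the reactant at its lowest located minimum at ωB97M-V/def2-TZVP//B3LYP-D3(BJ)/def2-SVP in the gas phase.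

One question is still open: where does the count begin? Every figure so far starts from the reactant at its lowest located minimum. The path has a minimum at its reactant end, which is a starting point of its own, and from there the calculation counts a 30.2 kcal/mol barrier in electronic energy above the minimum at the reactant end of the path at ωB97M-V/def2-TZVP//B3LYP-D3(BJ)/def2-SVP in the gas phase.

What remains is where the step leads: how do the two ends of the path compare? The step shows a reaction energy of 4.9 kcal/mol in electronic energy between the minima at the two ends of the path at B3LYP-D3(BJ)/def2-SVP in the gas phase. The same path has a reaction energy of 3.7 kcal/mol in electronic energy between the minima at the two ends of the path at ωB97M-V/def2-TZVP//B3LYP-D3(BJ)/def2-SVP in the gas phase.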